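`C=CC[N+:2](=[CH2:8])[O-:9].C/[CH:1]=[CH:7]/C(F)(F)F>>C=CC[N:2]1[CH2:8][C@H:7](C(F)(F)F)[C@@H:1](C)[O:9]1`

`C=CC[N+:2](=[CH2:8])[O-:9].CO/[CH:7]=[CH:1]/C>>C=CC[N:2]1[CH2:8][C@H:7](OC)[C@@H:1](C)[O:9]1`

The two reactions drawn here belong to one class: read from left to right, each is a 1,3-dipolar cycloaddition of a nitrone to an alkene.

The single change between the two structures lies on C7 of the alkene: the trifluoromethyl member carries a trifluoromethyl group there, and the methoxy member carries a methoxy group, bonded through its oxygen. The nitrone is the same molecule in both reactions. Its N2 is bonded to an allyl group, to the methylene carbon C8 by a double bond and to O9 by a single bond; N2 bears a formal positive charge and O9 a formal negative charge. In the alkene, a double bond joins C7 to C1, and C1 carries a methyl group, drawn trans to the changed group. In each reaction two new bonds form, C8-C7 and O9-C1. C8-N2 drops to a single bond, and C7-C1 drops to a single bond. The changed group therefore stands directly on an atom that acquires a new bond. Each product is an uncharged ring of five atoms, N2, C8, C7, C1 and O9, in which N2 and O9 remain bonded to each other. The allyl group stays on N2, outside the ring.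

The energies at both levels rest on the geometries optimised at B3LYP-D3(BJ)/def2-SVP; both members' barriers are counted from the separated molecules; no lower barrier is named where the two lie within 1.0 kcal/mol; all barriers here are electronic energies in the gas phase. For the trifluoromethyl member the barrier at M06-2X/def2-TZVP is 8.3 kcal/mol, for the methoxy member it is 16.0 kcal/mol, a gap of 7.7 kcal/mol with the trifluoromethyl member as the lower. At ωB97M-V/def2-TZVP the barrier is 7.4 kcal/mol for the trifluoromethyl member and 14.9 kcal/mol for the methoxy member; the gap is 7.5 kcal/mol, and the lower barrier is the trifluoromethyl member's. Between M06-2X/def2-TZVP and ωB97M-V/def2-TZVP the two barriers move by -0.9 kcal/mol (the trifluoromethyl member) and -1.1 kcal/mol (the methoxy member); taken as the methoxy member's barrier less the trifluoromethyl member's, the gap is +7.7 kcal/mol at M06-2X/def2-TZVP and +7.5 kcal/mol at ωB97M-V/def2-TZVP, a move of 0.2 kcal/mol. For the 268 pairs counted in this class, which 330 reactions make up, the same change of level moves a barrier by 0.7 kcal/mol in the median and a pair's gap by 0.2 kcal/mol, sizes without sign; eight of ten gaps move by 0.5 kcal/mol or less; among the 170 pairs with a called gap at M06-2X/def2-TZVP the order is the same at ωB97M-V/def2-TZVP for 159, the other way round for none and too close to call for 11; the count takes in this pair too. As for a further pair of this class, the gap at M06-2X/def2-TZVP carries over to ωB97M-V/def2-TZVP as it is, within 0.5 kcal/mol in eight cases of ten; the barriers themselves move at least twice as far: 0.7 kcal/mol in the median against 0.2 kcal/mol; the 0.5 kcal/mol comes from the spread of the gaps' moves and says nothing of the error of either level. Here the gap moves by 0.2 kcal/mol, which is within the allowance of 0.5 kcal/mol; the order of the two holds, with the trifluoromethyl member the lower at M06-2X/def2-TZVP as at ωB97M-V/def2-TZVP.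

How often such an estimate holds was counted on some computed cases of the class; for further cases it may hold less often.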